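`CO[CH2:3][C@@H:5](C#N)[O:7][C:8](SC)=[S:2]`

The ring in which the bonds change has six atoms at the saddle point: H3, C3, C5, O7, C8 and S2. They belong to the step `CO[CH2:3][C@@H:5](C#N)[O:7][C:8](SC)=[S:2]>>CO/[CH:3]=[CH:5]\C#N.CS[C:8](=[O:7])[SH:2]`. On the left, C3 carries the methoxy group and H3, C5 carries the cyano group and O7, and O7 links C5 to C8, which holds S2 as a doubly bonded sulfur and a methylthio group. On the right, C3 and C5 carry the methoxy and cyano groups across a double bond, while C8 holds O7 as a doubly bonded oxygen, the methylthio group and S2, now bearing the former H3. H3-S2 forms, H3-C3 breaks and C5-O7 breaks. C3-C5 rises to a double bond, O7-C8 rises to a double bond and C8-S2 drops to a single bond.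

The step drawn here, read from left to right, is a Chugaev elimination.

The saddle point and the minima on both sides were optimised at B3LYP-D3(BJ)/def2-SVP, and every other level in this discussion is a single point on those geometries. How high does this saddle point stand above the reactant, and how does that height differ from level to level? What is the energy between the two sides of the step? The setting, unless another is named: electronic energy, B3LYP-D3(BJ)/def2-SVP, the gas phase, with a barrier measured from the reactant at its lowest located minimum.

Begin with the two levels whose names share the functional of the geometry's own level. For the first of them, from B3LYP-D3(BJ)/def2-SVP to B3LYP/def2-SVP//B3LYP-D3(BJ)/def2-SVP the barrier, counted from the reactant at its lowest located minimum, rises by 1.1 kcal/mol; both barriers are in electronic energy in the gas phase. For the second, from B3LYP-D3(BJ)/def2-SVP to B3LYP-D3(BJ)/6-31G(d)//B3LYP-D3(BJ)/def2-SVP the barrier, counted from the reactant at its lowest located minimum, moves by 0.3 kcal/mol: the two values count as about the same; both barriers are in electronic energy in the gas phase. Three levels remain, each under the name of another functional. In the first of these cases, from B3LYP-D3(BJ)/def2-SVP to PBE0-D3(BJ)/def2-SVP//B3LYP-D3(BJ)/def2-SVP the barrier, counted from the reactant at its lowest located minimum, rises by 3.6 kcal/mol; both barriers are in electronic energy in the gas phase. In the second case, from B3LYP-D3(BJ)/def2-SVP to ωB97M-V/def2-TZVP//B3LYP-D3(BJ)/def2-SVP the barrier, counted from the reactant at its lowest located minimum, rises by 9.3 kcal/mol; both barriers are in electronic energy in the gas phase. In the third case, from B3LYP-D3(BJ)/def2-SVP to ωB97X-D/def2-SVP//B3LYP-D3(BJ)/def2-SVP the barrier, counted from the reactant at its lowest located minimum, rises by 8.0 kcal/mol; both barriers are in electronic energy in the gas phase.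

The barriers themselves stand in that same order of levels, headed by the geometry's own. One set of structures, the saddle point and the minima on both sides as optimised at B3LYP-D3(BJ)/def2-SVP, gives a barrier in electronic energy above the reactant at its lowest located minimum in the gas phase of 39.3 kcal/mol at B3LYP-D3(BJ)/def2-SVP, 40.4 kcal/mol at B3LYP/def2-SVP, 39.6 kcal/mol at B3LYP-D3(BJ)/6-31G(d), 42.9 kcal/mol at PBE0-D3(BJ)/def2-SVP, 48.6 kcal/mol at ωB97M-V/def2-TZVP and 47.3 kcal/mol at ωB97X-D/def2-SVP.

Now the reaction energies, taken in the same order. For the step as drawn, the geometry's own level yields a reaction energy of -0.2 kcal/mol at B3LYP-D3(BJ)/def2-SVP in the gas phase, in electronic energy, between the separate, relaxed molecules of the two sides. Beside it stands a reaction energy of -5.9 kcal/mol at B3LYP/def2-SVP//B3LYP-D3(BJ)/def2-SVP in the gas phase, in electronic energy, between the separate, relaxed molecules of the two sides. The third value is a reaction energy of 2.2 kcal/mol at B3LYP-D3(BJ)/6-31G(d)//B3LYP-D3(BJ)/def2-SVP in the gas phase, in electronic energy, between the separate, relaxed molecules of the two sides. The fourth level gives a reaction energy of 3.1 kcal/mol at PBE0-D3(BJ)/def2-SVP//B3LYP-D3(BJ)/def2-SVP in the gas phase, in electronic energy, between the separate, relaxed molecules of the two sides. The fifth entry is a reaction energy of -0.4 kcal/mol at ωB97M-V/def2-TZVP//B3LYP-D3(BJ)/def2-SVP in the gas phase, in electronic energy, between the separate, relaxed molecules of the two sides. The series closes with a reaction energy of 0.8 kcal/mol at ωB97X-D/def2-SVP//B3LYP-D3(BJ)/def2-SVP in the gas phase, in electronic energy, between the separate, relaxed molecules of the two sides.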